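What sits on the reacting atoms? Read it off the reaction as drawn: `CC[C:9]#[N+:4][CH2-:2].C[C:1]1=[CH:5]C1>>CC[C:9]1=[N:4][CH2:2][C@@:1]2(C)C[C@@H:5]12`. Start on the left-hand molecule, a chain of three heavy atoms in its reacting part. C9 carries an ethyl group, N4 stands in the middle with a formal positive charge, and C2 is a bare methylene end with a formal negative charge. So one end of this unit bears a carbon substituent, and the other bears two hydrogens. Now take the right-hand molecule. C1 carries a methyl group, and C5 carries one hydrogen. The alkene itself sits in a ring of three carbons, and the third member of that ring is a methylene group. What lies next to C1 and C5, then? That ring methylene, bonded to each of them.

As drawn, from left to right, this step is a 1,3-dipolar cycloaddition of a nitrile ylide to an alkene.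

Which atoms find each other? The labels tell you. C9-C5 forms, so the end with the ethyl group joins the alkene carbon with the hydrogen. C2-C1 forms, so the methylene end joins the alkene carbon with the methyl group. That makes two new bonds, and both of them are carbon-carbon bonds. C5-C1 drops to a single bond. Does anything come apart? Nothing does: every link drawn in the two molecules is still there in the product.

What does the product look like? Walk round the new ring: C9, N4, C2, C1, C5, and back to C9. That is a ring of five atoms. On the nitrogen's other side, a double bond now runs to the carbon with the ethyl group, and the ethyl group stays where it was. The ring of three carbons also survives, and it shares one edge with the new ring. That shared edge is C5-C1. C1 now has four carbon neighbours: its methyl group, C2, C5 and the ring methylene. C5 keeps its hydrogen and has three carbon neighbours: C9, C1 and the ring methylene.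

How far a bond has come means the share that it has made of its change in Wiberg bond order between the path's two ends; energies are electronic, at B3LYP-D3(BJ)/def2-SVP, in the gas phase, counted from the complex of the two partners. 5.7 kcal/mol is the barrier, -91.5 kcal/mol the reaction energy. At the saddle point C9-C5 measures 2.51 Å (bond order 0.18) and C2-C1 measures 2.59 Å (bond order 0.17). There the two forming bonds have come 17% of their way on the mean; in its class, 166 steps computed alike, the median is 23% and eight of ten lie between 17% and 27%: this step lies at the lower edge of that span, within a point of its end. Cut in two at their median reaction energy, -61.9 kcal/mol, these steps part so: the more downhill half has its saddle points at a median of 22%, the other half at 24%: in this class the bonds have come less far at the saddle points of the more downhill steps; this step is of the more downhill half. Three classes, computed alike and ordered by their median reaction energies, each with that median and, behind it, the median of how far the bonds have come at its saddle points: this step's own class, 166 steps: -61.9 kcal/mol, 23%; 415 steps of the kind a 1,3-dipolar cycloaddition of a nitrone to an alkene: -20.9 kcal/mol, 39%; 508 steps of the kind a [1,5]-sigmatropic hydrogen shift: -3.4 kcal/mol, 49%. In this step's class the bonds have come within 6 points of the class's median in eight of ten or more of the steps: so much to allow for on a next step of the class; less far the more downhill that next step is. For steps of this kind the more reliable ωB97M-V/def2-TZVP puts the reaction energy about 8 kcal/mol lower than B3LYP-D3(BJ)/def2-SVP does, which would make it about -100 kcal/mol for this step. At ωB97M-V/def2-TZVP the median reaction energy for this step's class would be about -70 kcal/mol in place of -61.9 kcal/mol.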